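The 3-pyridyl member: `C[C:7]#[N+:3][CH2-:4].c1cncc([C:5]#[CH:2])c1>>C[C:7]1=[N:3][CH2:4][CH:2]=[C:5]1c1cccnc1`. The tert-butyl member: `C[C:7]#[N+:3][CH2-:4].CC(C)(C)[C:5]#[CH:2]>>CC(C)(C)[C:5]1=[CH:2][CH2:4][N:3]=[C:7]1C`. Taken from left to right as drawn, each of the two reactions is a 1,3-dipolar cycloaddition of a nitrile ylide to an alkyne.

Same in both: the left-hand side holds two separate molecules, and one of them is the identical nitrile ylide, a chain of C7, N3 and C4, with a methyl group on C7 and C4 as the methylene end. Its carbon-nitrogen triple bond joins C7 to N3, and the formal charges sit on N3 and C4. The second molecule is a terminal alkyne, with C5 triple-bonded to C2 and one hydrogen on C2. The right-hand side of each reaction is a single neutral molecule with a five-membered ring of C7, N3, C4, C2 and C5. It has two bonds that the left-hand side lacks: C7-C5 is a new bond, and C4-C2 is a new bond. No link between atoms is gone, but C5-C2 is a double bond on the right, and the triple bond between C7 and N3 is a double bond there too. The one group changed is the one on C5: a 3-pyridyl group in the 3-pyridyl member, a tert-butyl group in the tert-butyl member. On both sides it sits directly on C5, an atom whose bonds change.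

The same structures, optimised at B3LYP-D3(BJ)/def2-SVP, are used for both kinds of energy, and the harmonic frequencies come from that level; both reaction energies are defined alike: the difference between the separate, relaxed molecules of the two sides, with the left-hand side subtracted; the reaction energies compared come from the single level B3LYP-D3(BJ)/def2-SVP, for the gas phase; a difference of 1.0 kcal/mol or less is too close to call; above that, the lower reaction energy is the more negative or less positive one; the conditions behind a free energy are an ideal gas at 1 atm for each molecule, and 298.15 K; two molecules end as one in both reactions: translation and rotation are given up for vibration, a loss of entropy that the free energy counts and the electronic energy does not. For the reaction energy in electronic energy the calculation returns -92.4 kcal/mol for the 3-pyridyl member and -91.0 kcal/mol for the tert-butyl member; the 3-pyridyl member's reaction energy is the lower of the two, by 1.4 kcal/mol. In free energy, -72.9 kcal/mol is computed as the reaction energy of the 3-pyridyl member, -71.7 kcal/mol as that of the tert-butyl member, so that the 3-pyridyl member lies 1.2 kcal/mol lower. The difference, the tert-butyl member's reaction energy less the 3-pyridyl member's, is itself a reaction energy: that of a formal exchange, the tert-butyl member's reaction run forwards and the 3-pyridyl member's run backwards. On going from electronic energy to free energy the reaction energy of the 3-pyridyl member shifts by +19.5 kcal/mol, the one of the tert-butyl member by +19.3 kcal/mol: the difference goes from +1.4 kcal/mol to +1.2 kcal/mol, a change of 0.2 kcal/mol. In this class, where 330 pairs of 305 reactions are counted, a reaction energy shifts by 19.2 kcal/mol in the median, a difference by 0.4 kcal/mol (sizes only); eight in ten differences change by 0.8 kcal/mol at most; ranking is possible in electronic energy for 193 pairs: in free energy the ranking comes out the same in 169, opposite in none, too close to call in 24; this pair was itself counted for the class. On a further pair from this class, the difference in electronic energy serves as the estimate in free energy, to within 0.8 kcal/mol eight times out of ten; the ranking is kept in 169 of 193 ranked pairs; a difference changes by 0.4 kcal/mol in the median, a reaction energy on its own shifts by 19.2 kcal/mol: at least twice as much; agreement between the two settings is counted; the accuracy of the harmonic treatment is a separate matter. The rule, applied to this pair, misses by 0.2 kcal/mol, within the 0.8 kcal/mol allowed; in electronic energy as in free energy, the lower reaction energy belongs to the 3-pyridyl member.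

How often such an estimate holds was counted on some computed cases of the class; for further cases it may hold less often.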